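`C/[C:7]([O:9][CH:2]=O)=[CH:4]\N`

Take the reactant as drawn, `C/[C:7](O[CH:2]=[O:3])=[CH:4]\N`. C7 carries a methyl group and the ester oxygen, and it is double-bonded to C4. C4 carries the amino group and one hydrogen. C2 is the formyl carbon, and O3 is its carbonyl oxygen. With the ester oxygen labelled O9, the same molecule reads `C/[C:7]([O:9][CH:2]=O)=[CH:4]\N`, and O9 is the atom that joins C7 to C2.

Two channels are on the table for this one molecule. Channel 1 is drawn as `C/[C:7](O[CH:2]=[O:3])=[CH:4]\N>>C[C:7]12O[CH:2]1[O:3][CH:4]2N`. C7-C2 forms and C4-O3 forms, while C7-C4 drops to a single bond and C2-O3 drops to a single bond. Its product is a small cage, a three-membered ring fused to a four-membered ring. Channel 2 is drawn as `C/[C:7]([O:9][CH:2]=O)=[CH:4]\N>>C[C:7](=[O:9])[CH:4](N)[CH:2]=O`. C2-C4 forms and C2-O9 breaks, while C7-O9 rises to a double bond and C7-C4 drops to a single bond. Its product is an open chain with two carbonyl groups.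

What would a chemist make of this with only the drawings in hand? The forecaster reasoned that channel 1 would bring two pi systems face to face in a disfavoured four-centre geometry. It expected that this transition state would carry the burden of two small rings in advance. The forecaster mistakenly thought that the amino group would make C4 nucleophilic, though an enamine's nucleophilic carbon is the far one, here C7, and on that premise it thought that C4 would be attacking the carbonyl oxygen with the wrong polarity. For channel 2 the forecaster reasoned, from the same mistaken premise, that C4 would attack the electrophilic C2 with the right polarity. It expected that the departing oxygen would become a ketone carbonyl on C7. The forecaster mistakenly argued that the carbonyl oxygen of the formyl group, which as drawn lies outside this channel's cycle of changing bonds, would lend a lone pair to a six-electron cyclic arrangement, and that this would give good orbital matching. The forecaster expected that channel 2 would have the lower barrier, and it guessed a figure for the gap too.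

The energies are the RGD1 data set's own, at B3LYP-D3/TZVP; the set assigned each saddle point to its reaction with a trained classifier and reports no path followed from any of them at a DFT level; bond orders and charges are ours, at B3LYP-D3(BJ)/def2-SVP on the data set's geometries. Unless something else is named, an energy here is an electronic energy at B3LYP-D3/TZVP in the gas phase, and a barrier is counted from the reactant as the data set optimised it on its own. The blind forecast that channel 2 would have the lower barrier holds: the barrier in electronic energy at B3LYP-D3/TZVP in the gas phase (above the reactant as the data set optimised it on its own) on channel 2, 47.9 kcal/mol, is lower than that on channel 1, 58.9 kcal/mol. On the size of the gap: the blind forecast of 25.0 kcal/mol for the gap by which channel 2 would lie below the other, both barriers taken in electronic energy at B3LYP-D3/TZVP in the gas phase (above the reactant as the data set optimised it on its own), came out 14.0 kcal/mol too large.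

What do the two transition states look like? Channel 1 has a ring of four reacting atoms there: C7, C2, O3 and C4. The optimised structure has C7-C2 at 1.53 Å and C4-O3 at 2.29 Å at the transition state of channel 1. Bond orders are Wiberg bond orders in the IAO basis, at B3LYP-D3(BJ)/def2-SVP on the data set's geometries. On how far each has come: C7-C2 has made 84% of its change in bond order at the transition state of channel 1, and C4-O3 has made 23% of its change in bond order. Put as a plain fact about this structure, at the transition state of channel 1, C4-O3 is less advanced than C7-C2.

Channel 2 has a ring of four reacting atoms as well: C2, C4, C7 and O9. The calculation has C2-C4 at 2.06 Å and C2-O9 at 1.75 Å at the transition state of channel 2. For the two bonds of this channel: C2-C4 has made 38% of its change in bond order, and C2-O9 has made 54% of its change in bond order. The transition state is central in both channels.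

Now the two channels side by side. Channel 2 has the lower barrier of the two channels told here. In the calculation, the barrier in electronic energy at B3LYP-D3/TZVP in the gas phase (above the reactant as the data set optimised it on its own) of channel 2 lies 11.0 kcal/mol below that of channel 1.

There remain the two products, the fused cage of channel 1 and the open chain of channel 2. The reaction energy in electronic energy at B3LYP-D3/TZVP in the gas phase (between the molecules of the two sides, each as the data set optimised it on its own) on channel 2, -2.1 kcal/mol, is lower than that on channel 1, 42.0 kcal/mol.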